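The question is which bonds change in the step `COc1cccc(/[C:1](C)=[S+:8]/[O-:4])c1.FC(F)(F)[C:5]#[CH:2]>>COc1cccc([C@@:1]2(C)[S:8][O:4][CH:2]=[C:5]2C(F)(F)F)c1` and how high its barrier is in each setting computed.

C1 carries a methyl group and an aryl ring whose methoxy group stands meta to the point of attachment, and C1 is double-bonded to S8. S8 bears a formal positive charge and is bonded to O4, which bears a formal negative charge, so the sulfur compound offers a chain of three atoms, C1, S8 and O4. The other partner is a terminal alkyne: C2 carries a hydrogen, C5 carries the trifluoromethyl group, and a triple bond joins the two.

The ends of the chain are C1 and O4, and the product as drawn tells which way round the alkyne adds. C5, the carbon with the trifluoromethyl group, is bonded to C1, and C2, the carbon with the hydrogen, is bonded to O4. The new ring in the product holds five atoms, in the sequence C1, S8, O4, C2, C5. Going round it, C1 is now a saturated carbon with four different substituents, namely the methyl group, the aryl ring, S8 and C5, and the drawing gives it one configuration. S8 and O4 carry no formal charge in the product. The ring has one double bond, between C2 and C5. The aryl ring, its methoxy group and the trifluoromethyl group are drawn the same on both sides of the arrow.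

At the saddle point the reacting atoms form a ring of five atoms: C1, S8, O4, C2 and C5. What remains is the height of that saddle point.

Energies are electronic, at B3LYP-D3(BJ)/def2-SVP; the barrier is counted from the complex of the two partners; each number in a solvent rests on single points at the gas-phase geometries and is set against the gas phase; 0.5 kcal/mol or less counts as about the same.

The calculation gives this step a barrier of 16.8 kcal/mol in the gas phase.

In the conductor-like model acetonitrile raises the barrier by 0.6 kcal/mol and toluene raises it by 0.3 kcal/mol: the second counts as about the same as in the gas phase.

In SMD acetonitrile raises the barrier by 0.1 kcal/mol and toluene leaves it unchanged to the tenth of a kcal/mol: both count as about the same as in the gas phase.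

The conductor-like model and SMD lie within 0.5 kcal/mol of each other in the barrier, for each solvent.

The charges are IAO charges.

The labelled atoms are C1, S8 and O4 of the sulfur compound and C5 and C2 of the alkyne; at them C1-C5 and O4-C2 form, C1-S8 drops to a single bond, C5-C2 drops to a double bond, and S8-O4 is drawn as a single bond on both sides.

The labelled atoms bear 0.37 e less charge, whatever its sign, at the transition state than at the reactant end of the path.

Of every 100 steps computed alike whose labelled atoms bear over 0.10 e less charge, signs aside, at the transition state, acetonitrile in the conductor-like model lowers the barrier in 31, leaves it about the same in 36 and raises it in 33: this step is one of the 33 with the higher barrier; in SMD acetonitrile leaves this step's barrier about the same.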